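One bond has to break in `C[C@@H:9]1[S:4][CH:5]=[C:1]1c1ccncc1>>C/[CH:9]=[C:1](\c1ccncc1)[CH:5]=[S:4]`: S4-C9, and no bond forms between atoms that were apart. As drawn, from left to right, this step is a four-electron ring opening of a 2H-thiete. The reactant is a four-membered ring of S4, C5, C1 and C9, with a double bond between C5 and C1 and with S4 joined by single bonds to C5 and C9. C9 is a stereocentre carrying a methyl group and a hydrogen. C5 carries a hydrogen. C1 carries a pyridine ring, attached through the ring carbon para to the nitrogen. The product is an open-chain thioaldehyde in which S4 is a terminal sulfur on C5. In this chain, C1-C9 rises to a double bond, C5-C1 drops to a single bond and S4-C5 rises to a double bond. C9 is an alkene carbon in the product and no longer a stereocentre. As drawn, the methyl group on C9 and the pyridine ring on C1 stand on the same side of the C1-C9 double bond, with C5 across from the methyl group. The zero of every barrier is the reactant at its lowest located minimum; the level is B3LYP-D3(BJ)/def2-SVP throughout, and the kind of energy is electronic; a solvent model enters by single points alone, on the geometries optimised in the gas phase. In the gas phase this step's barrier is 22.5 kcal/mol; in a conductor-like polarizable continuum model of toluene it is 22.0 kcal/mol, a shift of -0.5 kcal/mol with the change of medium. In the class as counted, 106 steps, eight of ten shifts lie from -1.1 kcal/mol to -0.1 kcal/mol, around a median of -0.6 kcal/mol; this step, itself counted, lies within that span. Should a further step of the class come up, its barrier in the gas phase less 0.6 kcal/mol stands for the one in the conductor-like model of toluene; the margin on that is 0.5 kcal/mol (so far does the span reach from its median); what the margin covers is the shift's spread among the counted steps, not a model's error; more than half of the median shift is margin here (0.5 kcal/mol of 0.6 kcal/mol): the direction carries to a further step, the size much less so. For the step at hand, 22.5 kcal/mol less 0.6 kcal/mol gives 21.9 kcal/mol, and the calculation in the conductor-like model of toluene has 22.0 kcal/mol, a distance of 0.1 kcal/mol, inside the margin; the barrier in the gas phase, left as it is, lies 0.5 kcal/mol from the value computed in the conductor-like model of toluene.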